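The bromo member is `O=c1o[cH:8][c:3](-c2ccccc2)[cH:4][cH:5]1.Br[C:9]#[CH:2]>>O=C1O[C@H:8]2[C:3](c3ccccc3)=[CH:4][C@@H:5]1[CH:2]=[C:9]2Br` and the trifluoromethyl member is `O=c1o[cH:8][c:3](-c2ccccc2)[cH:4][cH:5]1.FC(F)(F)[C:9]#[CH:2]>>O=C1O[C@@H:8]2[C:3](c3ccccc3)=[CH:4][C@H:5]1[CH:2]=[C:9]2C(F)(F)F`.

Each of the two reactions drawn here, read from left to right, is a Diels-Alder reaction of a 2-pyrone with an alkyne.

One thing differs between the two: the group on C9 of the alkyne, a bromine atom in the bromo member and a trifluoromethyl group in the trifluoromethyl member. C9 takes on a new bond, so the changed group sits directly on a reacting carbon. The other alkyne carbon, C2, carries hydrogen in both members. The pyrone is the same molecule in both: a six-membered ring of five carbons and one oxygen, with a carbonyl carbon next to that oxygen and a phenyl group on C3. Its diene runs C8, C3, C4, C5, with C8 bonded to the ring oxygen and C5 bonded to the carbonyl carbon. Two bonds form in each reaction, C5-C2 and C8-C9, and no pair of bonded atoms comes apart. C3-C8 and C5-C4 each drop to a single bond, C4-C3 rises to a double bond, and C2-C9 goes from triple to double. Each product is a bridged bicycle with C5 and C8 as bridgeheads. Three two-atom bridges join them: the carbonyl carbon and ring oxygen; C3 and C4, now double-bonded; and C2 and C9, double-bonded as well.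

The zero of both barriers is the separated molecules; both kinds of energy rest on the geometries computed at B3LYP-D3(BJ)/def2-SVP, and the harmonic frequencies are computed there too; two barriers that lie 1.0 kcal/mol or less apart count as too close to call; the level and the medium stay the same throughout: B3LYP-D3(BJ)/def2-SVP, in the gas phase; the free energies are for 298.15 K, each molecule taken as an ideal gas at 1 atm; two freely moving molecules have become one body at the saddle point, which trades translation and rotation for vibration, and the free energy counts this trade where the electronic energy does not.

In electronic energy the barrier is 16.6 kcal/mol for the bromo member and 12.8 kcal/mol for the trifluoromethyl member; the trifluoromethyl member's is the lower by 3.8 kcal/mol.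

The bromo member comes to a barrier of 28.5 kcal/mol in free energy, the trifluoromethyl member to one of 25.9 kcal/mol; the trifluoromethyl member's is the lower by 2.6 kcal/mol.

The barriers move by +11.9 kcal/mol for the bromo member and by +13.1 kcal/mol for the trifluoromethyl member between electronic energy and free energy; with its sign, as the trifluoromethyl member's barrier less the bromo member's, the gap reads -3.8 kcal/mol and then -2.6 kcal/mol: a move of 1.2 kcal/mol.

Over 533 counted pairs, made of 315 reactions of this class, a barrier's move has a median size of 13.3 kcal/mol, a gap's move one of 0.6 kcal/mol, and eight of ten gaps move by no more than 1.9 kcal/mol; where the gap is called in electronic energy, in 344 pairs, the order holds in free energy in 265, turns in 4 and is too close to call in 75; this pair is among those counted.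

With a further pair of the class in view, what the gap is in electronic energy serves as the estimate in free energy, and 1.9 kcal/mol is what eight of ten keep within; against a gap's 0.6 kcal/mol, a barrier's own median move is 13.3 kcal/mol: twice as much or more; these numbers are on the change of the kind of energy alone, not on how true the harmonic treatment is.

This pair's own move of the gap, 1.2 kcal/mol, lies within the 1.9 kcal/mol of eight in ten; the order of the two holds, with the trifluoromethyl member the lower in electronic energy as in free energy.

How often such an estimate holds was counted on some computed cases of the class; for further cases it may hold less often.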